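How far does the computed barrier of this one step differ from level to level on a single set of geometries?

In `O=C1CC[N+:6](=[CH2:1])[N-:5]1`, the methylene end C1 is double-bonded to the positively charged N6. Next to N6 stands the negatively charged N5, which carries the ring carbonyl group. In `COC[C:8](C)=[CH2:3]`, C3 is a methylene end and its double-bond partner C8 carries a methyl group and a methoxymethyl group. The reaction as drawn is `O=C1CC[N+:6](=[CH2:1])[N-:5]1.COC[C:8](C)=[CH2:3]>>COC[C@:8]1(C)[CH2:1][N:6]2CCC(=O)[N:5]2[CH2:3]1`. As drawn, from left to right, this step is a 1,3-dipolar cycloaddition of an azomethine imine to an alkene. Two bonds form, C1-C8 and N5-C3. C1-N6 drops to a single bond, and C8-C3 drops to a single bond. The saddle point of this path has the exo shape.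

The saddle point and the minima on both sides were optimised at B3LYP-D3(BJ)/def2-SVP, and every other level is a single point on those geometries. What does each other level do to the barrier, and how high does the barrier stand at each level? Unless something else is named, an energy here is an electronic energy at B3LYP-D3(BJ)/def2-SVP in the gas phase and a barrier is counted from the separated molecules.

The shifts come first. Changing the basis set alone, with B3LYP-D3(BJ)/def2-SVP as the reference, B3LYP-D3(BJ)/6-31G(d)//B3LYP-D3(BJ)/def2-SVP moves the barrier, counted from the separated molecules, by no more than 0.4 kcal/mol, in electronic energy in the gas phase: the two values count as about the same. With a second change of basis set, with B3LYP-D3(BJ)/def2-SVP as the reference, B3LYP-D3(BJ)/def2-TZVP//B3LYP-D3(BJ)/def2-SVP gives a barrier, counted from the separated molecules, that is 4.8 kcal/mol higher, in electronic energy in the gas phase. Changing functional and basis set at once, with B3LYP-D3(BJ)/def2-SVP as the reference, M06-2X/6-311+G(d,p)//B3LYP-D3(BJ)/def2-SVP gives a barrier, counted from the separated molecules, that is 3.1 kcal/mol higher, in electronic energy in the gas phase. The next pairing of functional and basis set brings its own shift: with B3LYP-D3(BJ)/def2-SVP as the reference, ωB97M-V/def2-TZVP//B3LYP-D3(BJ)/def2-SVP gives a barrier, counted from the separated molecules, that is 4.7 kcal/mol higher, in electronic energy in the gas phase. Changing the functional alone, with B3LYP-D3(BJ)/def2-SVP as the reference, ωB97X-D/def2-SVP//B3LYP-D3(BJ)/def2-SVP gives a barrier, counted from the separated molecules, that is 1.8 kcal/mol higher, in electronic energy in the gas phase.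

Now the barriers themselves, with the geometry's own level at the head and the others in the same order. Level after level on the same structures (the saddle point and the minima on both sides, from B3LYP-D3(BJ)/def2-SVP), the barrier in electronic energy above the separated molecules in the gas phase reads 8.1 kcal/mol at B3LYP-D3(BJ)/def2-SVP, 7.7 kcal/mol at B3LYP-D3(BJ)/6-31G(d), 12.9 kcal/mol at B3LYP-D3(BJ)/def2-TZVP, 11.2 kcal/mol at M06-2X/6-311+G(d,p), 12.8 kcal/mol at ωB97M-V/def2-TZVP and 9.9 kcal/mol at ωB97X-D/def2-SVP.

What energy separates the two sides of the step at each of these levels? At the geometry's own level, the step has a reaction energy that comes to -43.1 kcal/mol between the separate, relaxed molecules of the two sides, in electronic energy at B3LYP-D3(BJ)/def2-SVP in the gas phase. The first change of basis set gives a reaction energy that comes to -41.4 kcal/mol between the separate, relaxed molecules of the two sides, in electronic energy at B3LYP-D3(BJ)/6-31G(d)//B3LYP-D3(BJ)/def2-SVP in the gas phase. The second gives a reaction energy that comes to -33.9 kcal/mol between the separate, relaxed molecules of the two sides, in electronic energy at B3LYP-D3(BJ)/def2-TZVP//B3LYP-D3(BJ)/def2-SVP in the gas phase. Next in the series comes a reaction energy that comes to -45.2 kcal/mol between the separate, relaxed molecules of the two sides, in electronic energy at M06-2X/6-311+G(d,p)//B3LYP-D3(BJ)/def2-SVP in the gas phase. Then stands a reaction energy that comes to -45.4 kcal/mol between the separate, relaxed molecules of the two sides, in electronic energy at ωB97M-V/def2-TZVP//B3LYP-D3(BJ)/def2-SVP in the gas phase. The series ends with a reaction energy that comes to -52.2 kcal/mol between the separate, relaxed molecules of the two sides, in electronic energy at ωB97X-D/def2-SVP//B3LYP-D3(BJ)/def2-SVP in the gas phase.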